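The forecaster could see the two drawn structures, `[H]/[N:7]=[CH:3]/O[CH2:6][C:5]#[CH:9]` and `C#C[CH-][O+]=CN`, and the list of bonds that change. It could see no energy, no length and no geometry from the calculation.

What do the structures say on their own? A hydrogen, H6, leaves the carbon C6 that lies between the ether oxygen and the alkyne, and it ends on the imine nitrogen N7. C6-H6 breaks and N7-H6 forms. In the product as drawn, the oxygen carries a positive formal charge and C6 a negative one. The reacting atoms close a ring of five atoms: C6, the oxygen, C3, N7 and H6.

Where on the path should the saddle point lie? The forecaster reasoned that a product with separated charges would stand high above the neutral reactant when no solvent supports it. It therefore expected a transition state close to the product in shape.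

How high should the barrier be? The forecaster argued that the small ring would force a bent angle at the moving hydrogen and would weaken the partial bonds. It judged the hydrogen on C6 to be only weakly acidic, and it thought the alkyne would help the growing carbanion somewhat. The nitrogen was thought to be a middling base. From these points the forecaster expected a costly step.

How long should the two bonds be at the saddle point? The forecaster expected the bond from C6 to be stretched and the bond to N7 to be short already, with the hydrogen past the midpoint of its journey yet still shared between both atoms.

Now the calculation, geometry to begin with. C6-H6 starts from a normal value, with C6-H6 measuring 1.10 Å at the reactant end of the path. The saddle point has N7-H6 at 1.07 Å and C6-H6 at 1.89 Å at the transition state. Its mode has a single imaginary frequency of 193i cm-1, and of the stretching of the two forming and breaking bonds in the imaginary mode, C6-H6 makes up 95%.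

How far have the bonds changed there? A word on definitions: the charges are IAO charges and the bond orders are of Wiberg's kind, in the IAO basis, at B3LYP-D3(BJ)/def2-SVP. By that count, on average the two forming and breaking bonds stand at 90% of their change in bond order at the transition state. The calculation also gives a charge of -0.06 e on C6 at the reactant end of the path and then a charge of -0.33 e on C6 at the transition state. As for the course of events, along the path the bonds change in one stage.

What does the step cost? The convention comes ahead of the numbers: unless something else is named, an energy here is an electronic energy at ωB97M-V/def2-TZVP on geometries from B3LYP-D3(BJ)/def2-SVP in the gas phase, and a barrier is counted from the minimum at the reactant end of the path. The calculation gives a 45.7 kcal/mol barrier in electronic energy above the minimum at the reactant end of the path at ωB97M-V/def2-TZVP//B3LYP-D3(BJ)/def2-SVP in the gas phase. Beside it stands a reaction energy of 44.2 kcal/mol in electronic energy between the minima at the two ends of the path at ωB97M-V/def2-TZVP//B3LYP-D3(BJ)/def2-SVP in the gas phase.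

The guesses can now be taken one at a time. On the position of the saddle point: the blind forecast that the transition state would be late holds: the saddle point is late. On the energy: the blind forecast of 47.0 kcal/mol for the barrier in electronic energy above the minimum at the reactant end of the path at ωB97M-V/def2-TZVP//B3LYP-D3(BJ)/def2-SVP in the gas phase came out 1.3 kcal/mol too high, which counts as a hit. On the forming bond: the blind forecast of 1.28 Å for N7-H6 at the transition state came out 0.21 Å too long. On the breaking bond: the forecast of 1.42 Å for C6-H6 came out 0.47 Å too short.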